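The reactant `C/C(=C1/CC(=O)O1)c1cccnc1` carries a four-membered lactone ring with a double bond running out of the ring. In the labelled drawing `C/C(c1cccnc1)=[C:7]1/[CH2:8][C:5](=O)[O:3]1`, C5 is the carbonyl carbon, bonded to the ring oxygen O3 and to the methylene carbon C8. C7 closes the ring between C8 and O3, and its double bond leads to a carbon that bears a methyl group and a pyridyl group. C8 bears only its two hydrogens. The step under discussion is `C/C(c1cccnc1)=[C:7]1/[CH2:8][C:5](=O)[O:3]1>>CC(c1cccnc1)=[C:7]=[CH2:8].O=[C:5]=[O:3]`. The step drawn here, read from left to right, is a loss of carbon dioxide from a 4-alkylidene beta-lactone to an allene. Two bonds break, C8-C5 and O3-C7. C7 and C8 end up in the allene, where C8-C7 rises to a double bond. O3 and C5 leave in carbon dioxide, where C5-O3 rises to a double bond.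

From the structures alone, the forecaster reasoned that the decisive matter would be which ring bond would give way first. It reasoned that heterolysis of C8-C5 would leave a poorly stabilized carbanion on C8. It argued that cleavage of O3-C7 should yield a well stabilized carboxylate-like fragment on O3 and C5, with a cationic centre at C7 that it mistakenly took to be conjugated to the alkene carbon bearing the pyridyl group; the empty orbital of such a vinyl cation is orthogonal to the alkene π bond. The forecaster concluded that O3-C7 would change before C8-C5. The forecaster expected a strongly exothermic step because carbon dioxide would form, and it reasoned that the transition state should be early. With sequential bond breaking, the path should run in two stages through a single saddle. The forecaster guessed a figure for the barrier as well.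

Energies are given in electronic energy at B3LYP-D3(BJ)/def2-SVP in the gas phase, unless something else is named, and a barrier is counted from the minimum at the reactant end of the path. Charges are IAO charges and bond orders are Wiberg bond orders in the IAO basis. Where on the way does the transition state lie? The transition state lies at 58% of the stretch of the path in which the bonds change. The two bonds to watch there are C8-C5 and O3-C7. 58% into the stretch of the path in which the bonds change, the electronic energy at B3LYP-D3(BJ)/def2-SVP in the gas phase stands at 47.3 kcal/mol above the minimum at the reactant end of the path; C8-C5 is 1.80 Å long (bond order 0.54), O3-C7 is 2.15 Å long (0.20).

The climb comes out as a 50.9 kcal/mol barrier in electronic energy above the minimum at the reactant end of the path at ωB97M-V/def2-TZVP//B3LYP-D3(BJ)/def2-SVP in the gas phase. The path's own profile has a 47.3 kcal/mol barrier in electronic energy above the minimum at the reactant end of the path at B3LYP-D3(BJ)/def2-SVP in the gas phase. The blind forecast of 32.0 kcal/mol for the barrier in electronic energy above the minimum at the reactant end of the path at B3LYP-D3(BJ)/def2-SVP in the gas phase came out 15.3 kcal/mol too low. As for the position of the saddle point, the blind forecast that the transition state would be early does not hold: the two breaking bonds have made 61% of their change in bond order at the transition state, on average: by that measure (under 40% early, over 60% late) it is late; where it lies on the way, in per cent of the stretch, is another measure.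

Do the two breaking bonds change together or one after the other? The blind forecast that O3-C7 would change before C8-C5 along the path holds: along the path C8-C5 lags behind O3-C7. In terms of the stretch, O3-C7 reaches half of its change at 42% of the stretch of the path in which the bonds change, and C8-C5 reaches half of its change at 62% of that stretch. For the profile as a whole, the blind forecast that the path would run in two stages does not hold: the path has a single stage.

Past the saddle point, C8-C5 and O3-C7 remain the bonds to read. 94% into the stretch of the path in which the bonds change, the electronic energy at B3LYP-D3(BJ)/def2-SVP in the gas phase stands at 25.6 kcal/mol above the minimum at the reactant end of the path; C8-C5 is 2.19 Å long (bond order 0.11), O3-C7 is 2.37 Å long (0.02). The point at 94% of that stretch is not the path's end: its energy stands 29.2 kcal/mol above the minimum at the product end of the path. The step has a -3.6 kcal/mol reaction energy in electronic energy between the minima at the two ends of the path at B3LYP-D3(BJ)/def2-SVP in the gas phase. At this level and between these minima, the step is less exothermic than the forecaster expected.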